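On seeing `C[N+:1](C)([O-:3])[CH2:7][CH:5](CC#N)CC#N>>C[N:1](C)[OH:3].N#CC[C:5](CC#N)=[CH2:7]`, the forecaster thought of the oxygen O3 as a base placed to collect H5 from C5. As drawn, from left to right, this step is a Cope elimination. The drawing shows N1 with a positive formal charge, bonded to two methyl groups, to O3 with its negative formal charge, and to the methylene carbon C7. C7 is joined to C5, and C5 carries H5 and two cyanomethyl groups. On the product side, O3 holds the former H5 in `C[N:1](C)[OH:3]`, and C5 and C7 are the two ends of the double bond in `[CH2:7]=[C:5](CC#N)CC#N`. Three bonds are drawn as changing: H5-O3 forms, H5-C5 breaks and C7-N1 breaks.

The forecaster pictured all of this happening in one concerted step through a cyclic transition state. It reasoned that the cyclic arrangement would keep the hydrogen transfer off a straight line, and that this would keep the barrier up. The forecaster reasoned that the cyano groups would withdraw electron density inductively from C5. It expected H5 to be somewhat more acidic for that reason, and this should lower the barrier against a plain alkyl case. The cyano groups should also help carry the partial negative charge expected on C5. The forecaster judged that the unsubstituted C7 would give the breaking of C7-N1 only slight electronic help. It expected the alkene to offer only slight product stabilisation. The forecaster concluded that these opposing points could be weighed into one figure for the free-energy barrier. For the saddle point the forecaster argued that the strong internal base and the relief of charge separation would push the hydrogen transfer on. It expected a clear stretch of H5-C5 and only a moderate stretch of C7-N1. The forecaster expected the transition state to lie in the centre of the path.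

Here the level is M06-2X/def2-TZVP//B3LYP-D3(BJ)/def2-SVP in the gas phase, energies are told in free energy (harmonic, 1 M) and a barrier is measured from the minimum at the reactant end of the path, save where something else is named. One set of structures, the saddle point and the minima on both sides as optimised at B3LYP-D3(BJ)/def2-SVP, gives a barrier in free energy (harmonic, 1 M) above the minimum at the reactant end of the path in the gas phase of 13.8 kcal/mol at B3LYP-D3(BJ)/def2-SVP, 17.6 kcal/mol at B3LYP-D3(BJ)/6-31G(d), 17.5 kcal/mol at B3LYP-D3(BJ)/def2-TZVP, 18.0 kcal/mol at PBE0-D3(BJ)/def2-TZVP and 22.7 kcal/mol at M06-2X/def2-TZVP. The blind forecast of 25.0 kcal/mol for the barrier in free energy (harmonic, 1 M) above the minimum at the reactant end of the path at M06-2X/def2-TZVP//B3LYP-D3(BJ)/def2-SVP in the gas phase was 2.3 kcal/mol too high. Over the whole step the calculation has a -3.0 kcal/mol reaction energy at M06-2X/def2-TZVP//B3LYP-D3(BJ)/def2-SVP in the gas phase, in free energy (harmonic, 1 M), between the minima at the two ends of the path.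

The saddle point has a single imaginary frequency of 1224i cm-1. H5-C5 makes up 53% of the stretching of the three forming and breaking bonds in the imaginary mode, and H5-O3 makes up 47% of the stretching of the three forming and breaking bonds in the imaginary mode. For the third bond, C7-N1 makes up 0% of the stretching of the three forming and breaking bonds in the imaginary mode.

What lengths does the saddle point have? For the bond to the departing hydrogen the optimised structures show an H5-C5 distance of 1.10 Å at the reactant end of the path and then an H5-C5 distance of 1.40 Å at the transition state. The forecast of 1.35 Å for H5-C5 was 0.05 Å too short, which counts as a hit. The bond between carbon and nitrogen comes next, with a C7-N1 distance of 1.52 Å at the reactant end of the path and then a C7-N1 distance of 1.97 Å at the transition state. The forecast of 1.92 Å for C7-N1 was 0.05 Å too short, which counts as a hit. The new bond to oxygen stands at an H5-O3 distance of 1.21 Å, on the way to an H5-O3 distance of 0.97 Å at the product end of the path.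

Bond orders are Wiberg bond orders in the IAO basis and charges are IAO charges, at B3LYP-D3(BJ)/def2-SVP. The three bonds named in the drawing show an H5-O3 bond order of 0.47 at the transition state, an H5-C5 bond order of 0.41 and a C7-N1 bond order of 0.49. The bond order of C7-N1 at the transition state, 0.49, is larger than that of H5-C5, 0.41. The bond C5-C7, for its part, shows a C5-C7 bond order of 1.31 at the transition state. H5-O3 has covered 54% of the way to its product bond order, and H5-C5 has covered 56% of the way to its product bond order. H5-C5 and H5-O3 are about equally far along at the transition state. C7-N1 has covered 47% of the way to its product bond order at the transition state. The three forming and breaking bonds have made 52% of their change in bond order on average, with a synchronicity of 0.95 at the transition state. The blind forecast that the transition state would be central holds: the saddle point is central.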